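Groups first, read straight off the drawing. In the azimine `CC(=O)[N-:4]/[N+:5](C)=[N:7]/C(F)(F)F`, N4 carries the acetyl group and the negative formal charge; the carbonyl carbon of that group is the atom bonded to N4. N5 carries a methyl group and the positive formal charge, and N7 carries a trifluoromethyl group. N5 stands in the middle of the chain, between N4 and N7, with a double bond to N7 and a single bond to N4. The reacting part of this molecule is therefore three nitrogens in a row, each with a different group. In the alkyne `FC(F)[C:6]#[CH:9]`, C6 carries the difluoromethyl group and C9 carries a hydrogen. One alkyne carbon thus bears a carbon with two fluorines and a hydrogen on it, and the other bears only its own hydrogen.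

The whole step as drawn is `CC(=O)[N-:4]/[N+:5](C)=[N:7]/C(F)(F)F.FC(F)[C:6]#[CH:9]>>CC(=O)[N:4]1[N:5](C)[N:7](C(F)(F)F)[C:6](C(F)F)=[CH:9]1`. As drawn, from left to right, this step is a 1,3-dipolar cycloaddition of an azimine to an alkyne.

Now the bonds, one at a time. Two bonds form: N7-C6 and N4-C9. Each joins an end of the nitrogen chain to a carbon of the alkyne. Worth noting for later is the pairing: the nitrogen with the trifluoromethyl group bonds to the carbon with the difluoromethyl group, and the nitrogen with the acetyl group bonds to the carbon with the hydrogen. N7-N5 drops to a single bond. C6-C9 goes from the triple bond of the alkyne to the double bond of the product. N4-N5 is drawn as a single bond on both sides of the arrow. No bond breaks, and every atom of both molecules ends up in the one product.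

That product is a five-membered ring of N4, N5, N7, C6 and C9: three nitrogens in a row and two carbons. Each ring atom keeps its group: acetyl on N4, methyl on N5, trifluoromethyl on N7, difluoromethyl on C6, hydrogen on C9. The two fluorinated groups now stand on neighbouring ring atoms, N7 and C6. The formal charges on N4 and N5 are gone, and the product is drawn neutral throughout. At the saddle point, the reacting atoms form a ring of five atoms.

Energies are electronic, at B3LYP-D3(BJ)/def2-SVP in the gas phase, counted from the complex of the two partners; how far a bond has come means the share made of its change in Wiberg bond order between the path's two ends. The barrier comes to 13.1 kcal/mol, the reaction energy to -63.4 kcal/mol. The saddle point has N7-C6 at 2.27 Å (bond order 0.27) and N4-C9 at 2.08 Å (bond order 0.35). The 158 steps of its class, computed alike, have a median of 30% for how far the two forming bonds have come at the saddle point, and eight of ten lie between 28% and 32%; here it is 29% on the mean: this step lies at the lower edge of that span, within a point of its end. These steps split at their median reaction energy, -51.5 kcal/mol: the more downhill half has its saddle points at a median of 29%, the other half at 30%: within a point of each other: in this class the two halves do not part; this step is of the more downhill half. Three classes, computed alike and ordered by their median reaction energies, each with that median and, behind it, the median of how far the bonds have come at its saddle points: this step's class, 158 steps: -51.5 kcal/mol, 30%; a retro-Diels-Alder loss of an alkene from a bicyclooctadiene to an arene, 43 steps: -10.3 kcal/mol, 50%; an ester pyrolysis (syn elimination of an acid from a carboxylic or carbonic ester), 54 steps: +9.6 kcal/mol, 53%. On a next step of this step's class allow for 2 points to either side of the class's median: eight of ten or more of its steps lie within that.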